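I read the drawing first: `CC(C)/[CH:3]=[S+:1]/[O-:7].CCO[C:5](C)=[CH2:6]>>CCO[C@:5]1(C)[O:7][S:1][C@@H:3](C(C)C)[CH2:6]1`. An isopropyl group and one hydrogen sit on C3. S1 stands between C3 and O7, with a formal plus on sulfur and a formal minus on oxygen. On the other partner, C5 bears an ethoxy group and a methyl group, and C6 is a bare methylene end. Two bonds form, C3-C6 and O7-C5, and a ring of five atoms closes. C3-S1 drops to a single bond. C6-C5 drops to a single bond.

As drawn, from left to right, this step is a 1,3-dipolar cycloaddition of a sulfine (a thiocarbonyl oxide) to an alkene.

The forecaster reasoned that C6 should be the nucleophilic end and C3 the electrophilic one. It reasoned that the ethoxy group should stabilize positive charge on C5. It reasoned that this charge transfer should lower the barrier. The forecaster expected the new sigma bonds to outweigh the lost pi bonds. It reasoned that the weak sulfur-oxygen single bond should cut into that gain.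

Now I need an energy. Energies are given in electronic energy at ωB97M-V/def2-TZVP//B3LYP-D3(BJ)/def2-SVP in the gas phase, unless something else is named, and a barrier is counted from the separated molecules. The transition state computed for this step is the endo one; the exo one lies lower in energy. Endo and exo go by the alkene's methyl group here, and not by its ether group. For the saddle point I take a barrier of 16.6 kcal/mol in electronic energy above the separated molecules at ωB97M-V/def2-TZVP//B3LYP-D3(BJ)/def2-SVP in the gas phase. The blind forecast of 13.0 kcal/mol for the barrier in electronic energy above the separated molecules at ωB97M-V/def2-TZVP//B3LYP-D3(BJ)/def2-SVP in the gas phase was 3.6 kcal/mol too low.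

I leave the bare electronic energy behind and reach a barrier of 17.9 kcal/mol in electronic energy with zero-point energy above the separated molecules at ωB97M-V/def2-TZVP//B3LYP-D3(BJ)/def2-SVP in the gas phase. I go on to a barrier of 17.5 kcal/mol in enthalpy above the separated molecules at ωB97M-V/def2-TZVP//B3LYP-D3(BJ)/def2-SVP in the gas phase. Then comes a barrier of 30.6 kcal/mol in free energy (harmonic, 1 atm) above the separated molecules at ωB97M-V/def2-TZVP//B3LYP-D3(BJ)/def2-SVP in the gas phase.

In the treatment after Grimme, each vibration's entropy lies between that of a harmonic oscillator and that of a free rotor, the softer vibration lying closer to the rotor, while zero-point energy and enthalpy stay harmonic. That treatment gives a barrier of 31.7 kcal/mol in free energy (low modes after Grimme, 1 atm) above the separated molecules at ωB97M-V/def2-TZVP//B3LYP-D3(BJ)/def2-SVP in the gas phase. I turn to the standard state and write down a barrier of 28.7 kcal/mol in free energy (harmonic, 1 M) above the separated molecules at ωB97M-V/def2-TZVP//B3LYP-D3(BJ)/def2-SVP in the gas phase. The last kind of energy on my way is a barrier of 29.8 kcal/mol in free energy (low modes after Grimme, 1 M) above the separated molecules at ωB97M-V/def2-TZVP//B3LYP-D3(BJ)/def2-SVP in the gas phase.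

Next I keep the geometries and change the level. With the saddle point and the minima on both sides kept as optimised at B3LYP-D3(BJ)/def2-SVP, the barrier in electronic energy above the separated molecules in the gas phase comes to 5.6 kcal/mol at B3LYP-D3(BJ)/def2-SVP, 6.3 kcal/mol at B3LYP-D3(BJ)/6-31G(d), 15.5 kcal/mol at M06-2X/def2-TZVP, 13.3 kcal/mol at PBE0-D3(BJ)/def2-TZVP and 16.6 kcal/mol at ωB97M-V/def2-TZVP. I take the shifts one at a time. First, in electronic energy in the gas phase, the change from B3LYP-D3(BJ)/def2-SVP to B3LYP-D3(BJ)/6-31G(d)//B3LYP-D3(BJ)/def2-SVP moves the barrier, counted from the separated molecules, by 0.7 kcal/mol, which counts as about the same. Then, in electronic energy in the gas phase, the change from B3LYP-D3(BJ)/def2-SVP to M06-2X/def2-TZVP//B3LYP-D3(BJ)/def2-SVP raises the barrier, counted from the separated molecules, by 9.9 kcal/mol. And in electronic energy in the gas phase, the change from B3LYP-D3(BJ)/def2-SVP to PBE0-D3(BJ)/def2-TZVP//B3LYP-D3(BJ)/def2-SVP raises the barrier, counted from the separated molecules, by 7.7 kcal/mol.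

Where does the step lead? I note a -36.4 kcal/mol reaction energy in electronic energy between the minima at the two ends of the path at ωB97M-V/def2-TZVP//B3LYP-D3(BJ)/def2-SVP in the gas phase. I also note a -41.1 kcal/mol reaction energy in electronic energy between the minima at the two ends of the path at B3LYP-D3(BJ)/def2-SVP in the gas phase. The path closes with a -40.1 kcal/mol reaction energy in electronic energy between the separate, relaxed molecules of the two sides at ωB97M-V/def2-TZVP//B3LYP-D3(BJ)/def2-SVP in the gas phase. The blind forecast of -29.0 kcal/mol for the reaction energy in electronic energy between the separate, relaxed molecules of the two sides at ωB97M-V/def2-TZVP//B3LYP-D3(BJ)/def2-SVP in the gas phase was 11.1 kcal/mol too high.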